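The fluoro member: `C[C@H:3]1[O:2][C:8](=O)[CH2:4][CH:1]=[C:9]1F>>C/[CH:3]=[C:9](\F)[CH:1]=[CH2:4].O=[C:8]=[O:2]`. The isopropyl member: `CC(C)[C:9]1=[CH:1][CH2:4][C:8](=O)[O:2][C@H:3]1C>>CC(C)/[C:9]([CH:1]=[CH2:4])=[CH:3]\C.O=[C:8]=[O:2]`. The pair shown is made of two reactions of a single class: from left to right as drawn, a retro-hetero-Diels-Alder loss of carbon dioxide from a 3,6-dihydro-2-pyranone to a diene each time.

Same in the fluoro member and the isopropyl member: one six-membered ring on the left-hand side, a diene and carbon dioxide on the right-hand side. Ring atoms in sequence, for either member: C3 carrying a methyl group, O2, the carbonyl carbon C8, the methylene carbon C4, C1, and C9, which is bonded to C3. Two bonds break, the same two in both reactions: C4-C8 and C3-O2. The right-hand side has no bond between atoms that are unbonded on the left-hand side. What it has instead are new double bonds: C4-C1 rises to a double bond, C9-C3 rises to a double bond, O2-C8 rises to a double bond, and C1-C9 drops to a single bond. C4, C1, C9 and C3 make up the diene chain; C8, O2 and the carbonyl oxygen make up the carbon dioxide.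

The one thing changed between members is the group on C9: a fluorine atom in the fluoro member, an isopropyl group in the isopropyl member. On the left-hand side it sits on a ring carbon of the C1-C9 double bond, next to C3, one end of the broken C3-O2 bond. On the right-hand side it sits on an inner carbon of the diene, on the C9-C3 double bond.

Lower means further towards the negative; at 1.0 kcal/mol or less apart, two reaction energies are too close to call; a reaction energy is, for both members, the difference between the separate, relaxed molecules of the two sides, left-hand side subtracted from right-hand side; at neither level is a structure relaxed again: reactants and products stand as optimised at B3LYP-D3(BJ)/def2-SVP; only the level changes; the reaction energies stay electronic and in the gas phase. Taken at B3LYP-D3(BJ)/def2-SVP, the reaction energy is -0.4 kcal/mol in the fluoro member's case and 7.3 kcal/mol in the isopropyl member's, so that the fluoro member lies 7.7 kcal/mol lower. The fluoro member has a reaction energy of 0.1 kcal/mol at ωB97M-V/def2-TZVP, the isopropyl member one of 8.1 kcal/mol: a difference of 8.0 kcal/mol, and the fluoro member lies lower. The difference, the isopropyl member's reaction energy less the fluoro member's, is what a formal exchange would cost or give: the isopropyl member's reaction forwards together with the fluoro member's backwards. From B3LYP-D3(BJ)/def2-SVP to ωB97M-V/def2-TZVP, +0.5 kcal/mol is the shift of the fluoro member's reaction energy and +0.8 kcal/mol that of the isopropyl member's; the difference between the two changes by 0.3 kcal/mol, from +7.7 kcal/mol to +8.0 kcal/mol. Within the class (387 counted pairs from 306 reactions), the median shift of a reaction energy is 1.3 kcal/mol in size, the median change of a difference 0.4 kcal/mol; eight in ten differences change by 1.2 kcal/mol or less; ranking is possible at B3LYP-D3(BJ)/def2-SVP for 285 pairs: at ωB97M-V/def2-TZVP the ranking comes out the same in 254, opposite in none, too close to call in 31; this pair is part of that count. For one more pair from the class, estimate the difference at ωB97M-V/def2-TZVP by the one at B3LYP-D3(BJ)/def2-SVP; eight times out of ten the two lie within 1.2 kcal/mol; of the 285 ranked pairs the ranking survives in 254; single reaction energies are shifted at least twice as much, 1.3 kcal/mol against 0.4 kcal/mol in the median; whether either level is right in itself, these counts do not say. For this pair the rule is off by 0.3 kcal/mol, a miss within the 1.2 kcal/mol that covers eight pairs in ten; the fluoro member stays the lower member, at B3LYP-D3(BJ)/def2-SVP and at ωB97M-V/def2-TZVP.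

How often such an estimate holds was counted on some computed cases of the class; for further cases it may hold less often.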